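`C[N-:1][N+:5]#[C:7]c1ccccc1.FC(F)(F)[C:2]#[N:8]`

One group separates the two reactions: the substituent on C2 of the cyano partner is trifluoromethyl in one member and methoxymethyl in the other. The trifluoromethyl member is drawn as `C[N-:1][N+:5]#[C:7]c1ccccc1.FC(F)(F)[C:2]#[N:8]>>C[n:1]1[n:5][c:7](-c2ccccc2)[n:8][c:2]1C(F)(F)F`, and the methoxymethyl member as `C[N-:1][N+:5]#[C:7]c1ccccc1.COC[C:2]#[N:8]>>COC[c:2]1[n:1](C)[n:5][c:7](-c2ccccc2)[n:8]1`. Both start from `C[N-:1][N+:5]#[C:7]c1ccccc1`, and in both C7-N8 forms and N1-C2 forms. The product of the trifluoromethyl member, `C[n:1]1[n:5][c:7](-c2ccccc2)[n:8][c:2]1C(F)(F)F`, holds a five-membered ring, as does `COC[c:2]1[n:8][c:7](-c2ccccc2)[n:5][n:1]1C`. The varied group sits directly on C2, an atom that takes a new bond in this step. What does the change at this atom do to the barrier? How long are the two forming bonds in each member, and where do the charges on the reacting atoms stand?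

The setting, unless another is named: electronic energy, ωB97M-V/def2-TZVP//B3LYP-D3(BJ)/def2-SVP, the gas phase, with a barrier measured from the complex of the two partners. In the calculation, going from the trifluoromethyl member to the methoxymethyl member raises the barrier in electronic energy above the complex of the two partners at ωB97M-V/def2-TZVP//B3LYP-D3(BJ)/def2-SVP in the gas phase by 6.0 kcal/mol, from 5.0 kcal/mol to 11.0 kcal/mol.

The bond orders are of Wiberg's kind, in the IAO basis and the charges are IAO charges, at B3LYP-D3(BJ)/def2-SVP. Along the path, the transition state is early in both members. The bond to ask about at the transition states is N1-C2, the one that closes on the atom bearing the group. N1-C2 at the transition state of the trifluoromethyl member, 2.15 Å, is shorter than that bond at the transition state of the methoxymethyl member, 2.24 Å. The other forming bond is C7-N8, which joins the cyano nitrogen to the carbon of the other partner. C7-N8 at the transition state of the trifluoromethyl member, 2.40 Å, is longer than that bond at the transition state of the methoxymethyl member, 2.20 Å. Within the trifluoromethyl member, N1-C2 at the transition state of the trifluoromethyl member, 2.15 Å, is shorter than C7-N8, 2.40 Å. Within the methoxymethyl member, N1-C2 at the transition state of the methoxymethyl member, 2.24 Å, is longer than C7-N8, 2.20 Å, and C7-N8 and N1-C2 are about equally far along at the transition state of the methoxymethyl member.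

The charges on the reacting atoms come next, starting from the atom that carries the group. The charge on C2 at the transition state of the methoxymethyl member, 0.13 e, is more positive than that at the transition state of the trifluoromethyl member, 0.07 e. Along the cyano group, the charge on N8 at the transition state of the methoxymethyl member, -0.30 e, is more negative than that at the transition state of the trifluoromethyl member, -0.27 e. For the carbon of the other partner, the charge on C7 at the transition state of the trifluoromethyl member, 0.12 e, and that at the transition state of the methoxymethyl member, 0.12 e, are about the same.

Each path ends in its ring product, and the reaction energy in electronic energy between the minima at the two ends of the path at ωB97M-V/def2-TZVP//B3LYP-D3(BJ)/def2-SVP in the gas phase for the methoxymethyl member, -80.4 kcal/mol, is higher than that for the trifluoromethyl member, -91.5 kcal/mol.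

Which distance at the transition state goes along with the barrier in this pair?

In this pair the lower barrier in electronic energy above the complex of the two partners at ωB97M-V/def2-TZVP//B3LYP-D3(BJ)/def2-SVP in the gas phase goes with the longer C7-N8 distance at the transition state.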